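Both reactions start from the same thioketone, `Fc1ccc([C:5](=[S:4])c2ccccc2)cc1`, with a fluorophenyl ring and a plain phenyl ring on C5. Drawn with labels, the chloro reaction is `Cl[C:1]#[N+:9][O-:7].Fc1ccc([C:5](c2ccccc2)=[S:4])cc1>>Fc1ccc([C@@:5]2(c3ccccc3)[O:7][N:9]=[C:1](Cl)[S:4]2)cc1` and the hydrogen reaction is `[CH:1]#[N+:9][O-:7].Fc1ccc([C:5](c2ccccc2)=[S:4])cc1>>Fc1ccc([C@@:5]2(c3ccccc3)[O:7][N:9]=[CH:1][S:4]2)cc1`. Read the two drawings side by side before touching any numbers. In each, the carbon-sulfur double bond meets the chain of C1, N9 and O7 in a nitrile oxide. Two bonds form, C1-S4 and O7-C5, and a five-membered ring closes around C5, O7, N9, C1 and S4. S4-C5 drops to a single bond, and C1-N9 is drawn triple on the left and double on the right.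

One thing differs: the group on C1, chlorine in one member and hydrogen in the other. C1 gains a bond in this step. The change therefore sits directly on a reacting atom, and nothing else in the two flasks' worth of structure has been touched.

That leaves some plain questions. What does the swap on C1 do to the barrier? How does the new bond at C1 stand against the other new bond, O7-C5? What charge does C1 carry on the way? And where does the step end?

The setting, unless another is named: electronic energy, ωB97M-V/def2-TZVP//B3LYP-D3(BJ)/def2-SVP, the gas phase, with a barrier measured from the separated molecules. On the barrier, going from the hydrogen member to the chloro member lowers the barrier in electronic energy above the separated molecules at ωB97M-V/def2-TZVP//B3LYP-D3(BJ)/def2-SVP in the gas phase by 4.6 kcal/mol, from 7.5 kcal/mol to 2.9 kcal/mol.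

Now to the transition states themselves. The charges are IAO charges and the bond orders are of Wiberg's kind, in the IAO basis, at B3LYP-D3(BJ)/def2-SVP. Take the chloro member, with its group on C1, and set its two new bonds against each other: at the transition state of the chloro member, O7-C5 is less advanced than C1-S4. The same question goes to the hydrogen member, and the calculation answers that at the transition state of the hydrogen member, O7-C5 is less advanced than C1-S4. As for the position along the path, the transition state is early in both members. Setting the pair side by side on several measures, the two members are about the same in the mean share of their change in bond order that the two forming bonds have made, the charge on O7, the charge on S4, the charge on C5 and the synchronicity, all at the transition state.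

C1 carries the group that was swapped, and its charge is the next thing to check: the charge on C1 at the transition state of the hydrogen member, -0.16 e, is more negative than that at the transition state of the chloro member, -0.08 e.

Then the end of the step, with the finished ring in hand: the reaction energy in electronic energy between the separate, relaxed molecules of the two sides at ωB97M-V/def2-TZVP//B3LYP-D3(BJ)/def2-SVP in the gas phase for the chloro member, -51.4 kcal/mol, is lower than that for the hydrogen member, -41.6 kcal/mol. Beside the first pair of barriers stands a second pair, and the barrier in electronic energy above the separated molecules at B3LYP-D3(BJ)/def2-SVP in the gas phase for the chloro member, -3.2 kcal/mol, is lower than that for the hydrogen member, 1.8 kcal/mol.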